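Two bonds have to be made in `CC[C:5]([C:8](C)=[CH2:1])=[CH2:2].FC(F)[CH:9]=[O:7]>>CC[C:5]1=[C:8](C)[CH2:1][C@H:9](C(F)F)[O:7][CH2:2]1`, C1-C9 and C2-O7, and no bond has to break outright. Along the way C1-C8 drops to a single bond, C5-C2 drops to a single bond, C9-O7 drops to a single bond, and C8-C5 rises to a double bond. As drawn, from left to right, this step is a hetero-Diels-Alder reaction of a diene with a heterodienophile. Follow the atoms and you can see what closes. The product ring, as drawn, holds six atoms: C1, C9, O7, C2, C5 and C8. The ethyl group stays on C5, the methyl group stays on C8, and the difluoromethyl group stays on C9. The transition state we are looking at is exo, with the difluoromethyl group as the reference group.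

Now, how high is the climb to that saddle point? One saddle point can be quoted in several ways, each correct. So which kind of energy do you quote, and from which zero do you count?

Let's fix a convention: unless something else is named, an energy here is an electronic energy at ωB97M-V/def2-TZVP on geometries from B3LYP-D3(BJ)/def2-SVP in the gas phase and a barrier is counted from the separated molecules. On that footing the calculation gives a barrier of 18.8 kcal/mol at ωB97M-V/def2-TZVP//B3LYP-D3(BJ)/def2-SVP in the gas phase, in electronic energy, above the separated molecules.

Now go through the kinds of energy one at a time. What comes with the vibrations at their lowest level? With zero-point energy you have a barrier of 20.5 kcal/mol at ωB97M-V/def2-TZVP//B3LYP-D3(BJ)/def2-SVP in the gas phase, in electronic energy with zero-point energy, above the separated molecules. Enthalpy is the next stop, and there you find a barrier of 19.7 kcal/mol at ωB97M-V/def2-TZVP//B3LYP-D3(BJ)/def2-SVP in the gas phase, in enthalpy, above the separated molecules. And free energy? Here the saddle point stands at a barrier of 33.9 kcal/mol at ωB97M-V/def2-TZVP//B3LYP-D3(BJ)/def2-SVP in the gas phase, in free energy (harmonic, 1 atm), above the separated molecules.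

Next, the soft vibrations. Treating low modes after Grimme means that each vibration's entropy lies between that of a harmonic oscillator and that of a free rotor, the softer vibration standing closer to the rotor, while zero-point energy and enthalpy stay harmonic. With that treatment the climb comes out as a barrier of 34.2 kcal/mol at ωB97M-V/def2-TZVP//B3LYP-D3(BJ)/def2-SVP in the gas phase, in free energy (low modes after Grimme, 1 atm), above the separated molecules.

What about the standard state? Take the harmonic free energy again and you get a barrier of 32.0 kcal/mol at ωB97M-V/def2-TZVP//B3LYP-D3(BJ)/def2-SVP in the gas phase, in free energy (harmonic, 1 M), above the separated molecules. Low modes after Grimme in that same state give a barrier of 32.3 kcal/mol at ωB97M-V/def2-TZVP//B3LYP-D3(BJ)/def2-SVP in the gas phase, in free energy (low modes after Grimme, 1 M), above the separated molecules.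

Now move the zero. Where does the count begin? Two partners can start as separated molecules or as the complex they form. From the complex you read a barrier of 20.2 kcal/mol at ωB97M-V/def2-TZVP//B3LYP-D3(BJ)/def2-SVP in the gas phase, in electronic energy, above the complex of the two partners. In free energy with low modes after Grimme, the same complex carries a barrier of 22.8 kcal/mol at ωB97M-V/def2-TZVP//B3LYP-D3(BJ)/def2-SVP in the gas phase, in free energy (low modes after Grimme, 1 atm), above the complex of the two partners. How far apart do the two zeros lie? Counted from the complex of the two partners the barrier in electronic energy at B3LYP-D3(BJ)/def2-SVP in the gas phase is 4.4 kcal/mol higher than counted from the separated molecules. One caution: in a basis of this size each partner borrows the other's basis functions once the two are close, which lowers the complex and the transition state by a few kcal/mol against the separated molecules (basis-set superposition).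

And where does the step lead? The path has a reaction energy of -30.1 kcal/mol at ωB97M-V/def2-TZVP//B3LYP-D3(BJ)/def2-SVP in the gas phase, in electronic energy, between the minima at the two ends of the path. The geometry method gives a reaction energy of -28.8 kcal/mol at B3LYP-D3(BJ)/def2-SVP in the gas phase, in electronic energy, between the minima at the two ends of the path.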